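Question: for `C=C[N:5]=[N+:1]=[N-:4].CO/[CH:7]=[CH:6]/C>>C=C[N:5]1[N:1]=[N:4][C@@H:6](C)[C@@H:7]1OC`, how high is the barrier, how long are the two new bonds at the transition state, and where on the path does that transition state lie?

The forecaster could see the structures, the bonds that change, the level, the medium and what was asked. It could see no number of the calculation: no energy, no length and no bond order.

As drawn, from left to right, this step is a 1,3-dipolar cycloaddition of an azide to an alkene.

Partner A is `C=C[N:5]=[N+:1]=[N-:4]`, which bears N1, N4 and N5, and partner B is `C/[CH:6]=[CH:7]/OC`, which bears C6 and C7. In the drawing, N5 is the azide nitrogen that carries the vinyl group, N1 is the central nitrogen and N4 is the terminal one. C7 carries the methoxy group and C6 carries the methyl group. Two bonds form, N5-C7 and N4-C6, and the ring they close has five atoms: N5, N1, N4, C6 and C7. C7-C6 drops to a single bond, and N5-N1 drops to a single bond as well.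

The first matter is the pair of lengths. The forecaster reasoned that the methoxy group on C7 pushed electron density onto C6. It concluded that C6 was the nucleophilic carbon of the alkene. The forecaster judged N4 to be the electrophilic end of the azide. It reasoned that the vinyl group on N5 drew density away from that nitrogen. The forecaster pictured C7 with partial positive character. It expected C7 to be slow to bond to the vinyl-substituted nitrogen. N4-C6 should therefore lead, and N5-C7 should stay clearly the longer contact at the transition state.

The second matter is the barrier. The forecaster argued that the azide had to bend and give up part of its conjugation. It thought the vinyl group on N5 added some stabilization to the reactant that would have to be given up too. The forecaster reasoned that the methoxy group would lower the cost by raising the donor orbital of the alkene. A trans methyl group was thought by the forecaster to add only a small cost. The forecaster then settled on one figure for the climb from the weakly bound complex.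

The third matter is the position of the transition state. The forecaster reasoned that both new bonds would still be beyond their final lengths there. It expected the alkene and the azide to be only partly pyramidalized and bent. The forecaster concluded that the transition state would be central.

Now to the optimised structure, which has an N4-C6 distance of 2.05 Å at the transition state. The forecast of 2.05 Å for N4-C6 came out exactly right, which counts as a hit. At the methoxy-bearing carbon the same structure has an N5-C7 distance of 2.28 Å. The forecast of 2.35 Å for N5-C7 came out 0.07 Å too long, which counts as a hit. In the closed ring the calculation has an N4-C6 distance of 1.48 Å at the product end of the path and an N5-C7 distance of 1.46 Å.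

How far have these bonds come? For that question, charges are IAO charges and bond orders are Wiberg bond orders in the IAO basis, at B3LYP-D3(BJ)/def2-SVP. The two new bonds show an N4-C6 bond order of 0.42 at the transition state and an N5-C7 bond order of 0.24. N4-C6 has made 42% of its change in bond order, and N5-C7 has made 25% of its change in bond order. The two forming bonds have made 34% of their change in bond order on average. The blind forecast that the transition state would be central does not hold: the transition state is early. The path runs in one stage, and along the path N4-C6 changes before N5-C7. The bonds inside the partners stand at an N5-N1 bond order of 1.37 at the transition state, an N1-N4 bond order of 2.02 and a C7-C6 bond order of 1.43.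

Charge also passes between the two molecules: partner B has given up 0.22 e of charge at the transition state, and partner A has taken up 0.22 e of charge at the transition state. The gap from the HOMO of partner A to the LUMO of partner B at B3LYP-D3(BJ)/def2-SVP, 7.7 eV, is larger than the gap from the HOMO of partner B to the LUMO of partner A at B3LYP-D3(BJ)/def2-SVP, 4.9 eV.

For the energies, here the level is ωB97M-V/def2-TZVP//B3LYP-D3(BJ)/def2-SVP in the gas phase, energies are told in electronic energy and a barrier is measured from the complex of the two partners, save where something else is named. The ring closure carries a -29.5 kcal/mol reaction energy in electronic energy between the minima at the two ends of the path at ωB97M-V/def2-TZVP//B3LYP-D3(BJ)/def2-SVP in the gas phase. Reaching the transition state costs each partner its own price: the electronic distortion energy of partner A at B3LYP-D3(BJ)/def2-SVP in the gas phase, 24.9 kcal/mol, is larger than that of partner B, 8.4 kcal/mol. Against this stands an electronic interaction energy of -20.0 kcal/mol between the two distorted partners at the transition state at B3LYP-D3(BJ)/def2-SVP in the gas phase. The 24.9 kcal/mol of electronic energy to distort partner A, the 8.4 kcal/mol of electronic energy to distort partner B and the electronic interaction energy of -20.0 kcal/mol between them add up to the barrier of 13.3 kcal/mol in electronic energy above the separated molecules at B3LYP-D3(BJ)/def2-SVP in the gas phase. The climb that the question asks for is a barrier that comes to 24.3 kcal/mol in electronic energy above the complex of the two partners at ωB97M-V/def2-TZVP//B3LYP-D3(BJ)/def2-SVP in the gas phase. The blind forecast of 20.0 kcal/mol for the barrier in electronic energy above the complex of the two partners at ωB97M-V/def2-TZVP//B3LYP-D3(BJ)/def2-SVP in the gas phase came out 4.3 kcal/mol too low.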